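If two transition states start from one molecule, make the same bond, break the same bond and end in one product, what is left to tell them apart?

Begin with the structures. The starting molecule is `[CH2:1]=[CH:11][CH2:5][O:8][c:7]1[cH:13][cH:12][c:2](-c2cccc(Cl)c2)[cH:10][cH:3]1`. An allyl chain hangs on O8, and O8 sits on the ring carbon C7. From O8 the chain runs through C5 and C11 to its terminal carbon C1. C13 is a ring neighbour of C7 and carries a hydrogen. C2, across the ring from C7, bears the meta-chlorophenyl group.

The end point is `[CH2:5]=[CH:11][CH2:1][C@H:13]1[CH:12]=[C:2](c2cccc(Cl)c2)[CH:10]=[CH:3][C:7]1=[O:8]`. The benzene ring has become a cyclohexadienone with its carbonyl at C7. The chain now stands on C13 and is attached through C1, while C5, once bound to oxygen, is the new terminal carbon. With labels on the reacting atoms, the chair path reads `Clc1cccc(-[c:2]2[cH:12][cH:13][c:7]([O:8][CH2:5][CH:11]=[CH2:1])[cH:3][cH:10]2)c1>>Clc1cccc([C:2]2=[CH:12][C@H:13]([CH2:1][CH:11]=[CH2:5])[C:7](=[O:8])[CH:3]=[CH:10]2)c1` and the boat path reads `Clc1cccc(-[c:2]2cc[c:7]([O:8][CH2:5][CH:11]=[CH2:1])[cH:13][cH:12]2)c1>>Clc1cccc([C:2]2=[CH:12][C@H:13]([CH2:1][CH:11]=[CH2:5])[C:7](=[O:8])C=C2)c1`.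

What has to happen on the way? One bond forms, C13-C1, and one breaks, O8-C5. Around them, C7-O8 rises to a double bond, C5-C11 rises to a double bond and C11-C1 drops to a single bond. Inside the ring, C13-C7 drops to a single bond, C13-C12 drops to a single bond and C12-C2 rises to a double bond. The two lists of these bonds offer no fork. In each transition state, O8, C5, C11, C1, C13 and C7 form a ring of six atoms, and a bond that changes lies outside it. The fork lies in the shape of that ring: a chair on one path, a boat on the other.

A sceptic wants three things settled. How high does each saddle point stand above the shared start? How far have the breaking and the forming bond come in each? Do the charges on the reacting atoms part the two paths?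

Any height needs its terms fixed beforehand: the level is ωB97M-V/def2-TZVP//B3LYP-D3(BJ)/def2-SVP in the gas phase and the energies are given in electronic energy, unless something else is named; a barrier is counted from the reactant at its lowest located minimum. The end structures are shared. What does the calculation give for the step as a whole? It has a reaction energy on the chair path of 9.7 kcal/mol in electronic energy between the separate, relaxed molecules of the two sides at ωB97M-V/def2-TZVP//B3LYP-D3(BJ)/def2-SVP in the gas phase. Beside it stands a reaction energy on the boat path of 9.7 kcal/mol in electronic energy between the separate, relaxed molecules of the two sides at ωB97M-V/def2-TZVP//B3LYP-D3(BJ)/def2-SVP in the gas phase. Can the reaction energy tell the paths apart? The reaction energy in electronic energy between the separate, relaxed molecules of the two sides at ωB97M-V/def2-TZVP//B3LYP-D3(BJ)/def2-SVP in the gas phase on the boat path, 9.7 kcal/mol, and that on the chair path, 9.7 kcal/mol, are about the same.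

The saddle points come next. How high is each one? Going from the boat path to the chair path lowers the barrier in electronic energy above the reactant at its lowest located minimum at ωB97M-V/def2-TZVP//B3LYP-D3(BJ)/def2-SVP in the gas phase by 4.7 kcal/mol, from 45.4 kcal/mol to 40.7 kcal/mol. What verdict do those two numbers carry? The chair path is favoured over the boat path, of the paths computed.

A verdict on energy leaves the inside of the transition states still to be examined, and that needs definitions of its own: bond orders are Wiberg bond orders in the IAO basis and charges are IAO charges, at B3LYP-D3(BJ)/def2-SVP. Do the chair and the boat part in how far the new and the old bond have changed, or in the charges at the reacting atoms? The two paths are about the same in the share of its change in bond order that C13-C1 has made, the share of its change in bond order that O8-C5 has made, the charge on C13, the charge on O8, the charge on C5 and the charge on C1, all at the transition state.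

Next comes the order of events inside each path. Which has come further at each saddle point, the breaking bond O8-C5 or the forming bond C13-C1? O8-C5 is further along than C13-C1 at the chair transition state, and O8-C5 is further along than C13-C1 at the boat transition state.

Where on the road from start to end do the two saddle points stand? The transition state is central in both paths.

One check remains for a sceptic. The calculation also has a barrier of 34.7 kcal/mol in electronic energy above the reactant at its lowest located minimum at B3LYP-D3(BJ)/def2-SVP in the gas phase on the chair path. It has a barrier of 38.1 kcal/mol in electronic energy above the reactant at its lowest located minimum at B3LYP-D3(BJ)/def2-SVP in the gas phase on the boat path as well. The barrier in electronic energy above the reactant at its lowest located minimum at B3LYP-D3(BJ)/def2-SVP in the gas phase on the boat path, 38.1 kcal/mol, is higher than that on the chair path, 34.7 kcal/mol.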